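What could the forecaster see, and what not? It saw the structures, the bonds that change, the level and the medium. Hidden from it were the length of each forming bond at the saddle point, the height of the barrier and how far the bonds have come at that point. A careful reader starts from the same place.

The step reads `[CH:5]#[N+:2][CH2-:3].C1COC(C[C:9]#[CH:6])O1>>C1COC(C[C:9]2=[CH:6][CH2:3][N:2]=[CH:5]2)O1`. As drawn, from left to right, this step is a 1,3-dipolar cycloaddition of a nitrile ylide to an alkyne. Partner A is `[CH:5]#[N+:2][CH2-:3]`, which bears N2, C3 and C5, and partner B is `[CH:6]#[C:9]CC1OCCO1`, which bears C6 and C9. In partner A, N2 stands between C5, which carries one hydrogen, and C3, a methylene end with the formal negative charge. N2 has the formal positive charge. In partner B a triple bond joins the terminal carbon C6 to C9, and C9 bears a methylene group linked to a cyclic acetal. C5-C9 forms and C3-C6 forms, N2-C5 drops from a triple to a double bond, and C9-C6 is drawn double in the product. That product holds a new five-membered ring with one nitrogen in it.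

The forecaster took C3 for the nucleophilic end, probably wrongly, as in this nitrile ylide that end is more likely C5, and reasoned that C3 should therefore lead the attack on C6. The forecaster expected C5 to close onto C9 with a clear lag. At the transition state, C3-C6 should be well advanced and C5-C9 should still be considerably longer. The forecaster reasoned that a small frontier gap in the dipole and an ordinary unactivated alkyne should give a low barrier. The acetal on its chain was expected to be electronically mild. The forecaster concluded that a low barrier and a strongly exothermic ring closure should place the transition state early.

What has to be known before anything else is the shape of the path. Does anything stop between the two sides? The path runs in one stage. The saddle point on that path has a single imaginary frequency of 414i cm-1. How is that motion shared out? C5-C9 makes up 45% of the stretching of the two forming bonds in the imaginary mode, and C3-C6 makes up 55% of the stretching of the two forming bonds in the imaginary mode.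

Distances need a yardstick. The finished ring has a C5-C9 distance of 1.48 Å at the product end of the path and a C3-C6 distance of 1.50 Å. At the saddle point the optimised structure has a C5-C9 distance of 2.46 Å at the transition state. The forecast of 2.75 Å for C5-C9 is 0.29 Å longer than the calculated value. For the other forming bond the same structure has a C3-C6 distance of 2.44 Å. The forecast of 2.28 Å for C3-C6 is 0.16 Å shorter than the calculated value. Set side by side, C5-C9 at the transition state, 2.46 Å, and C3-C6, 2.44 Å, are about the same. The two bonds are thus more nearly in step than the forecast of a clear lag had them.

A distance alone leaves open how much bonding exists at that point, so a second measure is needed. By bond order is meant the Wiberg bond order in the IAO basis, by charge the IAO charge, at B3LYP-D3(BJ)/def2-SVP. The two new contacts show a C5-C9 bond order of 0.21 at the transition state and a C3-C6 bond order of 0.22. For two bonds already present in the partners, the saddle point has a C9-C6 bond order of 2.64 and an N2-C3 bond order of 1.48.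

How far has each forming bond come on its way to the product? C5-C9 has made 19% of its change in bond order, and C3-C6 has made 21% of its change in bond order. On average the two forming bonds stand at 20% of their change in bond order. The blind forecast that the transition state would be early holds: this is an early transition state.

What has crossed between the partners by then? Partner A has given up 0.08 e of charge at the transition state, and partner B has taken up 0.08 e of charge at the transition state.

Two energies remain to be asked for: what the whole step yields, and how high the climb is. Energies are given in electronic energy at ωB97M-V/def2-TZVP//B3LYP-D3(BJ)/def2-SVP in the gas phase, unless something else is named, and a barrier is counted from the separated molecules. For the whole step the calculation arrives at a reaction energy in electronic energy between the separate, relaxed molecules of the two sides at ωB97M-V/def2-TZVP//B3LYP-D3(BJ)/def2-SVP in the gas phase that comes to -95.2 kcal/mol.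

A sceptic next asks how much the climb depends on the surrounding medium. Going from the gas phase to a conductor-like polarizable continuum model of acetonitrile at B3LYP-D3(BJ)/def2-SVP, in electronic energy, raises the barrier, counted from the separated molecules, by 1.9 kcal/mol. Going from the gas phase to the SMD (solvation model based on density) continuum model of toluene at B3LYP-D3(BJ)/def2-SVP, in electronic energy, moves the barrier, counted from the separated molecules, by 0.6 kcal/mol, which counts as about the same.

The remaining question is how much it depends on the functional, so the medium returns to the gas phase. Keeping the structures of the saddle point and of the minima on both sides as B3LYP-D3(BJ)/def2-SVP gave them, the barrier in electronic energy above the separated molecules in the gas phase is 7.8 kcal/mol at B3LYP-D3(BJ)/def2-SVP, 9.2 kcal/mol at M06-2X/6-311+G(d,p), 8.0 kcal/mol at M06-2X/6-31G(d), 7.2 kcal/mol at PBE0-D3(BJ)/def2-TZVP and 9.6 kcal/mol at ωB97M-V/def2-TZVP. The blind forecast of 7.5 kcal/mol for the barrier in electronic energy above the separated molecules at ωB97M-V/def2-TZVP//B3LYP-D3(BJ)/def2-SVP in the gas phase lies 2.1 kcal/mol under the calculated value.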